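`OC[CH:5]([NH2:8])[CH2:7]O.[O:2]=[CH2:6]`

The six atoms in which the bonds of this case change form a ring at the transition state: C5, C7, C6, O2, H8 and N8. The ring is read off the labelled reaction, `OC[CH:5]([NH2:8])[CH2:7]O.[O:2]=[CH2:6]>>[H]/[N:8]=[CH:5]/CO.O[CH2:7][CH2:6][OH:2]`. The amino diol `[NH2:8][CH:5](CO)[CH2:7]O` carries the amino group on C5, and C5 holds two hydroxymethyl arms, of which C7 is one. The partner is `[CH2:6]=[O:2]`, whose only heavy atoms are C6 and O2.

Going round the ring, the drawn structures fix what must happen. C7-C5 breaks, so that the hydroxymethyl arm leaves its carbon. C7-C6 forms, which joins that arm to the carbonyl carbon. H8-N8 breaks and O2-H8 forms, so the hydrogen passes from nitrogen to oxygen. C5-N8 rises to a double bond, and C6-O2 drops to a single bond. The products are the imine `[H]/N=C/CO` and the diol `OCCO`.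

The drawing leaves several things open. Where along the path does the transition state lie? How high is it? Does the carbon-carbon cleavage go with the transfer of the hydrogen, or are the two separated along the path?

Two conventions are needed for what comes next. On the electronic descriptors, by bond order is meant the Wiberg bond order in the IAO basis, by charge the IAO charge. On the energies, unless something else is named, an energy here is an electronic energy at B3LYP-D3(BJ)/def2-SVP in the gas phase, and a barrier is counted from the complex of the two partners.

The place to look is the top of the profile, and there the four bonds that form or break can be inspected side by side: at 50% of the stretch of the path in which the bonds change the electronic energy at B3LYP-D3(BJ)/def2-SVP in the gas phase is 74.0 kcal/mol above the complex of the two partners, with C7-C6 at 2.17 Å (bond order 0.44), O2-H8 at 1.42 Å (0.24), C7-C5 at 2.43 Å (0.30), H8-N8 at 1.11 Å (0.65). As to its location, the transition state comes at 50% of the stretch of the path in which the bonds change. The height of this point is a barrier in electronic energy above the complex of the two partners at B3LYP-D3(BJ)/def2-SVP in the gas phase that comes to 74.0 kcal/mol. A single-point evaluation on the same geometry yields a barrier in electronic energy above the complex of the two partners at ωB97M-V/def2-TZVP//B3LYP-D3(BJ)/def2-SVP in the gas phase that comes to 81.0 kcal/mol.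

The question of sequence concerns the cleaving carbon-carbon bond on one side of the ring and the hydrogen on the other. The bond orders along the computed path settle this much: along the path C7-C5 changes before H8-N8. For the oxygen end of the transfer, likewise, along the path C7-C5 changes before O2-H8. The two bonds to H8 can also be set against each other, and here along the path H8-N8 and O2-H8 change together. Nothing is claimed here on the placement of the new carbon-carbon bond within this sequence.

What remains is the product end of the stretch, where the points of interest are the separation of C5 from C7, the distance that H8 keeps from N8, and the energy of the pair of products still in contact: at 100% of the stretch of the path in which the bonds change the electronic energy at B3LYP-D3(BJ)/def2-SVP in the gas phase is 21.9 kcal/mol above the complex of the two partners, with C7-C6 at 1.59 Å (bond order 0.96), O2-H8 at 0.97 Å (0.75), C7-C5 at 2.83 Å (0.01), H8-N8 at 1.71 Å (0.13).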